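In the reaction `O=[C:9]1C[C:8](O)=[CH:6][O:1]1>>O=[C:9]1C[C@:8]1(O)[CH:6]=[O:1]`, C9-C8 has to form and C9-O1 has to break. A carbon-carbon bond forms, a carbon-oxygen bond breaks, a carbon-oxygen single bond becomes a double bond and a carbon-carbon double bond becomes a single bond: this step and the other members of its class, steps that start from one molecule, taken from a public data set and computed anew, share this pattern of bonds. Membership goes by the changing bonds and by which of them share an atom, not by what else the molecule bears; the largest member has 10 non-hydrogen atoms.

What is the starting molecule? It is a five-membered cyclic ester, its ring running from O1 through C9, a methylene carbon, C8 and C6 back to O1. C9 is the carbonyl carbon of the ester and bears the exocyclic oxygen. C8 bears a hydroxyl group and stands in a double bond to C6. C6 bears one hydrogen and is bound to O1, the ring oxygen.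

What happens to this ring? C9-O1 breaks and the ester ring opens there. C9-C8 forms between two carbons that the methylene carbon already joins. C6-O1 rises to a double bond, and C8-C6 drops to a single bond. At the saddle point the reacting atoms C9, C8, C6 and O1 form a ring of four atoms.

What is new in the product? The product is a cyclopropanone, with a new three-membered ring of C9, C8 and the methylene carbon. C8 now bears the hydroxyl group and a formyl group built from C6 and O1, and it is drawn with a defined configuration.

Gas phase, electronic energies, barriers from the minimum at the reactant end of the path; the geometries come from B3LYP-D3(BJ)/def2-SVP.

This step's barrier reads 59.6 kcal/mol at M06-2X/def2-TZVP and 58.7 kcal/mol at ωB97M-V/def2-TZVP, a move by -0.9 kcal/mol. For that change the class's median is -3.0 kcal/mol over 82 steps computed alike; eight of ten lie between -3.8 kcal/mol and -1.1 kcal/mol; this step lies over the upper end of that span.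

For a next step computed alike expect the barrier at ωB97M-V/def2-TZVP within 1.9 kcal/mol of its barrier at M06-2X/def2-TZVP plus the class's median: in the class itself that held for eight of ten or more of the steps. This step's own barriers, 59.6 kcal/mol at M06-2X/def2-TZVP and 58.7 kcal/mol at ωB97M-V/def2-TZVP, differ by 0.9 kcal/mol; the sum with the median, 56.6 kcal/mol, is 2.1 kcal/mol off, outside the allowance; on this step the median added makes the miss larger, not smaller. The 82 steps counted include this step.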